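Study notes, reading the drawing before anything else. The azide `N#CC[N:6]=[N+:1]=[N-:5]` has a chain of three nitrogens, running N6, N1, N5. N6 carries a methylene group, and that methylene carries the cyano group. N1 in the middle bears the formal plus charge. N5 at the far end bears the formal minus charge and is bonded to N1 alone. The alkyne `CC(=O)OCC[C:4]#[CH:8]` has its triple bond between C4 and C8. C4 carries a two-carbon chain that ends at the oxygen of the ester group, and C8 is the terminal carbon with its hydrogen.

As drawn, the two partners end up as `CC(=O)OCC[c:4]1[n:6](CC#N)[n:1][n:5][cH:8]1`, with a five-membered ring made of C4, N6, N1, N5 and C8. So two bonds form, N6-C4 and N5-C8. In the ring, N6 keeps the methylene with the cyano group, C4 keeps the chain with the ester group, and C8 keeps its hydrogen. The cyano group and the ester group carry no labels and look the same on both sides of the drawing. N1 stays between N6 and N5, and it is an atom of neither new bond.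

The step drawn here, read from left to right, is a 1,3-dipolar cycloaddition of an azide to an alkyne. The path has a single stage. Unless something else is named, barriers are counted from the complex of the two partners and given in electronic energy, in the gas phase, at B3LYP-D3(BJ)/def2-SVP. By bond order is meant the Wiberg bond order in the IAO basis, by charge the IAO charge.

The atoms to watch are N6 and C4, and N5 and C8. How long are N6-C4 and N5-C8 on the way up, and what does the energy stand at there? At 24% of the stretch of the path in which the bonds change, the electronic energy at B3LYP-D3(BJ)/def2-SVP in the gas phase is 18.2 kcal/mol above the complex of the two partners, with N6-C4 at 2.31 Å (bond order 0.19), N5-C8 at 2.17 Å (0.26).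

Where does the transition state lie? The transition state is reached at 30% of the stretch of the path in which the bonds change.

How long are N6-C4 and N5-C8 at that place? At 30% of the stretch of the path in which the bonds change, the electronic energy at B3LYP-D3(BJ)/def2-SVP in the gas phase is 18.6 kcal/mol above the complex of the two partners, with N6-C4 at 2.26 Å (bond order 0.25), N5-C8 at 2.09 Å (0.34).

How high is the barrier? The calculation gives an 18.6 kcal/mol barrier above the complex of the two partners, in electronic energy at B3LYP-D3(BJ)/def2-SVP in the gas phase. Beside it stands a 23.2 kcal/mol barrier above the complex of the two partners, in electronic energy at ωB97M-V/def2-TZVP//B3LYP-D3(BJ)/def2-SVP in the gas phase.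

How far have the two forming bonds come at the transition state? At the transition state the two forming bonds stand, on average, at 23% of their change in bond order; under 40% counts as early and over 60% as late, so it is early; the per cent of the stretch measures something else, the place on the way.

And further along the stretch, what do N6-C4 and N5-C8 look like, and where is the energy now? At 75% of the stretch of the path in which the bonds change, the electronic energy at B3LYP-D3(BJ)/def2-SVP in the gas phase is 19.6 kcal/mol below the complex of the two partners, with N6-C4 at 1.81 Å (bond order 0.83), N5-C8 at 1.53 Å (1.07). The path goes on beyond the point at 75% of that stretch: the energy there is still 46.8 kcal/mol above the minimum at the product end of the path. For the step the calculation finds a reaction energy of -66.4 kcal/mol between the minima at the two ends of the path, in electronic energy at B3LYP-D3(BJ)/def2-SVP in the gas phase.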